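The two reactants are `[NH:1]=[CH2:9]` and `C[NH:7][CH:4]1C[C:2]1=O`. The first is an imine with a methylene end, C9, and an unsubstituted nitrogen, N1. The second is a three-membered carbon ring: C2 is its carbonyl carbon, C4 is the ring carbon next to it, and C4 carries a methylamino group whose nitrogen N7 bears H7. The product is the open chain `C/[N:7]=[CH:4]/C[C:2](=O)[CH2:9][NH2:1]`.

Which bonds must change to get there? C9-C2 forms and N1-H7 forms. C2-C4 breaks, which opens the ring, and N7-H7 breaks. C4-N7 rises to a double bond, while C9-N1 drops to a single bond. The reacting atoms H7, N7, C4, C2, C9 and N1 close a ring of six atoms at the transition state.

What would one expect from the structures alone? The forecaster pictured the lone pair on N7 pushing toward C4, so that the ring bond to C2 would give way and C2 would become nucleophilic toward C9. The forecaster reasoned that the amino nitrogen weakens the ring bond already in the starting material, so that C2-C4 should change before C9-C2. From this it expected a path in two stages, with ring opening in one and carbon-carbon bond formation plus the proton hop in the other. The forecaster thought that a strongly downhill step would pull the transition state toward the reactant side, while the need for ring cleavage would push it the other way, and its guess was a central one. The forecaster argued that the release of the small ring and the new carbon-carbon bond should keep the barrier moderate.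

Two conventions are needed for the walk along the path. For the energies, what follows is electronic energy at B3LYP-D3(BJ)/def2-SVP in the gas phase wherever nothing else is named, with each barrier counted from the complex of the two partners. For the bonds, by bond order is meant the Wiberg bond order in the IAO basis, by charge the IAO charge.

Where is the top of the path, and how do the four bonds that are made or cleaved stand there? In the calculation, 40% into the stretch of the path in which the bonds change, the electronic energy at B3LYP-D3(BJ)/def2-SVP in the gas phase stands at 29.0 kcal/mol above the complex of the two partners; C9-C2 is 2.05 Å long (bond order 0.41), N1-H7 is 1.57 Å long (0.21), C2-C4 is 1.83 Å long (0.48), N7-H7 is 1.09 Å long (0.68). This point is the saddle point itself: the transition state lies at 40% of the stretch of the path in which the bonds change.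

How high is the climb? The path's own level yields a 29.0 kcal/mol barrier in electronic energy above the complex of the two partners at B3LYP-D3(BJ)/def2-SVP in the gas phase, and on the same geometry the second level yields a 36.6 kcal/mol barrier in electronic energy above the complex of the two partners at ωB97M-V/def2-TZVP//B3LYP-D3(BJ)/def2-SVP in the gas phase. As to the height, the blind forecast of 22.0 kcal/mol for the barrier in electronic energy above the complex of the two partners at B3LYP-D3(BJ)/def2-SVP in the gas phase was 7.0 kcal/mol too low.

How is the place of the saddle point to be judged? The blind forecast that the transition state would be central does not hold: judged by how far the bond changes have come, the transition state is early.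

The next thing to look at is the proton H7 between its two nitrogens, and the ring bond, at a point beyond the top. There, 77% into the stretch of the path in which the bonds change, the electronic energy at B3LYP-D3(BJ)/def2-SVP in the gas phase stands at 11.3 kcal/mol below the complex of the two partners; C9-C2 is 1.78 Å long (bond order 0.84), N1-H7 is 1.03 Å long (0.81), C2-C4 is 2.06 Å long (0.10), N7-H7 is 1.68 Å long (0.11).

Does the path show separate stages? On its shape, the blind forecast that the path would run in two stages does not hold: the path has a single stage.

Which of the two carbon-carbon bonds moves ahead of the other? The computed midpoints are these: C2-C4 is half changed at 41% of the stretch of the path in which the bonds change, and C9-C2 is half changed at 45% of that stretch. Concerning the sequence, the blind forecast that C2-C4 would change before C9-C2 along the path stays open: the calculation does not settle it.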